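Start with the drawing and read off the groups at the reacting atoms: `C1COC([C:8](C2OCCO2)=[CH:2][CH2:7][N:5]=[N+:4]=[N-:9])O1>>C1COC([C:8](C2OCCO2)([N:9]=[N+:4]=[N-:5])[CH:2]=[CH2:7])O1`. What does C8 carry? It is an alkene carbon with two dioxolane rings on it and no hydrogen. Each of those rings has five atoms, two of them oxygen, and it is bound through the carbon between its two oxygens. C2, the other alkene carbon, carries one hydrogen and is bound to C7, a methylene carbon. And what sits on C7? The azide, a chain of three nitrogens: N5 is bound to C7, N4 stands in the middle with the formal plus charge, and N9 is the open end with the formal minus charge.

The step drawn here, read from left to right, is a [3,3]-sigmatropic shift of an allylic azide (Winstein rearrangement).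

Which bonds change, then? Follow the labelled atoms from C8 through C2, C7, N5 and N4 to N9. The N9-C8 bond forms, and the N5-C7 bond breaks. C2-C8 drops to a single bond, and C7-C2 rises to a double bond. What is new in the product? C8 now bears four groups and no double bond: the azide through N9, the two dioxolane rings and C2. C2 and C7 make up a vinyl group with C7 as its methylene end, and N5 is now the open end of the azide, with the formal minus charge.

One level throughout, B3LYP-D3(BJ)/def2-SVP, gas phase, geometries and harmonic frequencies included; in this class one molecule passes through the saddle point; each barrier is taken from the reactant at its lowest located minimum. Zero-point energy is what a molecule's vibrations keep at absolute zero; a barrier takes in its change from starting point to saddle point. This step's barrier is 24.6 kcal/mol in electronic energy and 23.1 kcal/mol with zero-point energy: a correction of -1.5 kcal/mol. Over 71 counted steps of the class: a median correction of -1.4 kcal/mol, -1.6 kcal/mol to -1.1 kcal/mol for four in five; this step's correction lies inside that range. Taking 1.4 kcal/mol off the electronic barrier of each of these steps gave the one with zero-point energy to within 0.3 kcal/mol in at least four cases in five: the margin to keep. Tried on this step: 24.6 kcal/mol with 1.4 kcal/mol taken off comes to 23.2 kcal/mol; the calculation gives 23.1 kcal/mol: 0.1 kcal/mol off, inside the margin.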